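Student: When somebody quotes the barrier of this cycloaddition, which number do they mean?

Tutor: Let us begin with the two molecules as they are drawn. In `C[CH:1]=[N+:8]=[N-:3]` the carbon C1 bears a methyl group and a hydrogen, and it is joined to N8, which carries the formal positive charge; N3, at the end of the chain, carries the negative one. In `CS[CH:7]=[CH2:9]` the carbon C7 bears the methylthio group, while C9 is a plain methylene end. The product `CS[C@@H:7]1[C@H:1](C)[N:8]=[N:3][CH2:9]1` is a ring of five atoms. C1-C7 forms and N3-C9 forms, so the carbon with the methyl group and the carbon with the sulfur group become neighbours in the ring. C1-N8 drops to a single bond, and C7-C9 drops to a single bond as well. One saddle point lies on this way. How high is it, and how does the answer depend on what is being counted?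

A convention comes before any energy: the level is ωB97M-V/def2-TZVP//B3LYP-D3(BJ)/def2-SVP in the gas phase and the energies are given in electronic energy, unless something else is named; a barrier is counted from the separated molecules. For the bare climb the calculation gives a 17.5 kcal/mol barrier in electronic energy above the separated molecules at ωB97M-V/def2-TZVP//B3LYP-D3(BJ)/def2-SVP in the gas phase.

Now we turn to the kinds of energy. According to the calculation, going from electronic energy to electronic energy with zero-point energy raises the barrier, counted from the separated molecules, by 1.5 kcal/mol. With the thermal terms included, going from electronic energy to enthalpy moves the barrier, counted from the separated molecules, by 0.7 kcal/mol, which counts as about the same. Then comes the free energy: the calculation finds that going from electronic energy to free energy (harmonic, 1 atm) raises the barrier, counted from the separated molecules, by 13.9 kcal/mol. What happens when the low modes are treated after Grimme? The calculation then gives a 31.8 kcal/mol barrier in free energy (low modes after Grimme, 1 atm) above the separated molecules at ωB97M-V/def2-TZVP//B3LYP-D3(BJ)/def2-SVP in the gas phase.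

A free energy also needs a standard state. For dissolved species the standard state is an agreed reference concentration of one mole per litre for each of them, in place of a reference pressure for a gas. With that reference, the calculation gives a 30.0 kcal/mol barrier in free energy (low modes after Grimme, 1 M) above the separated molecules at ωB97M-V/def2-TZVP//B3LYP-D3(BJ)/def2-SVP in the gas phase.

What do other levels give for the same saddle point? The geometry stays as it is, and on this one geometry the barrier in electronic energy above the separated molecules in the gas phase comes to 13.4 kcal/mol at B3LYP-D3(BJ)/def2-SVP, 12.7 kcal/mol at PBE0-D3(BJ)/def2-SVP, 14.9 kcal/mol at PBE0-D3(BJ)/def2-TZVP, 16.8 kcal/mol at ωB97X-D/def2-SVP and 17.5 kcal/mol at ωB97M-V/def2-TZVP. Against the geometry's own level, going from B3LYP-D3(BJ)/def2-SVP to PBE0-D3(BJ)/def2-SVP//B3LYP-D3(BJ)/def2-SVP, in electronic energy in the gas phase, moves the barrier by 0.7 kcal/mol, which counts as about the same. With the same functional in the other basis, going from B3LYP-D3(BJ)/def2-SVP to PBE0-D3(BJ)/def2-TZVP//B3LYP-D3(BJ)/def2-SVP, in electronic energy in the gas phase, raises the barrier by 1.6 kcal/mol. Lastly, going from B3LYP-D3(BJ)/def2-SVP to ωB97X-D/def2-SVP//B3LYP-D3(BJ)/def2-SVP, in electronic energy in the gas phase, raises the barrier by 3.4 kcal/mol.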